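Which bonds change in the step `N#CC[C:7](CC#N)=[O+:8][O-:1].Fc1cccc(C[OH:5])c1>>N#CC[C:7](CC#N)([O:8][OH:1])[O:5]Cc1cccc(F)c1`, how far has each come at the transition state, and how high is the barrier?

Begin with the frontier orbitals of the two molecules, where partner A is `N#CC[C:7](CC#N)=[O+:8][O-:1]`, which bears O1, C7 and O8, and partner B is `[OH:5]Cc1cccc(F)c1`, which bears H5 and O5. The calculation places the HOMO of partner A at -7.4 eV at B3LYP-D3(BJ)/def2-SVP and the LUMO of partner A at -3.1 eV at B3LYP-D3(BJ)/def2-SVP. Partner B has the HOMO of partner B at -6.8 eV at B3LYP-D3(BJ)/def2-SVP and the LUMO of partner B at -0.6 eV at B3LYP-D3(BJ)/def2-SVP. Which pairing of orbitals lies closer? The gap from the HOMO of partner A to the LUMO of partner B at B3LYP-D3(BJ)/def2-SVP, 6.8 eV, is larger than the gap from the HOMO of partner B to the LUMO of partner A at B3LYP-D3(BJ)/def2-SVP, 3.7 eV.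

The step drawn here, read from left to right, is an addition of the O-H bond of a single water or alcohol molecule across a carbonyl oxide, computed in the gas phase.

The drawn structures fix what has to happen. C7-O5 forms, O1-H5 forms and O5-H5 breaks, which moves H5 from O5 to O1. C7-O8 drops to a single bond. C7 also carries two methylene groups, each ending in a cyano group, and O5 carries a benzyl group with fluorine in the meta position. Two questions are open: how long are these three bonds at the transition state, and how do the two bonds at H5 move relative to each other?

The optimised saddle point has 1.97 Å for C7-O5 and 1.48 Å for O1-H5 and 1.07 Å for O5-H5 at the transition state. At the ends of the path the reference lengths are O5-H5 measuring 0.98 Å at the reactant end of the path and C7-O5 measuring 1.41 Å at the product end of the path.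

By bond order is meant the Wiberg bond order in the IAO basis, by charge the IAO charge, at B3LYP-D3(BJ)/def2-SVP. How far has each bond come? C7-O5 has made 35% of its change in bond order at the transition state, O1-H5 has made 27% of its change in bond order, and O5-H5 has made 25% of its change in bond order. The three forming and breaking bonds have made 29% of their change in bond order on average. This is an early transition state. Along the path the bonds change in one stage, and along the path O1-H5 and O5-H5 change together.

Which molecule gives electrons? Partner B has given up 0.10 e of charge at the transition state, and partner A has taken up 0.10 e of charge at the transition state.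

Unless the sentence names something else, read every energy as enthalpy at M06-2X/def2-TZVP on geometries from B3LYP-D3(BJ)/def2-SVP in the gas phase and every barrier as measured from the complex of the two partners. What does it cost to bend each partner into shape? The electronic distortion energy of partner B at B3LYP-D3(BJ)/def2-SVP in the gas phase, 9.4 kcal/mol, is smaller than that of partner A, 21.2 kcal/mol. The other term is an electronic interaction energy of -38.5 kcal/mol between the two distorted partners at the transition state at B3LYP-D3(BJ)/def2-SVP in the gas phase.

How high is the climb? It comes out as a barrier of 7.9 kcal/mol at M06-2X/def2-TZVP//B3LYP-D3(BJ)/def2-SVP in the gas phase, in enthalpy, above the complex of the two partners. Where does the step end? For the product `N#CCC(CC#N)(OO)OCc1cccc(F)c1`, the calculation has a -37.0 kcal/mol reaction energy at M06-2X/def2-TZVP//B3LYP-D3(BJ)/def2-SVP in the gas phase, in enthalpy, between the minima at the two ends of the path.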